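I start with `CC(C)O[C:4]([O:2][CH2:7][CH:3]=[CH2:9])=[CH2:5]` and read it as drawn. C4 carries two oxygens: O2 and the oxygen of the isopropoxy group. C4 is also double-bonded to the methylene C5. O2 is tied to the methylene C7, C7 to C3, and C3 is double-bonded to the terminal methylene C9. I follow the chain C5, C4, O2, C7, C3, C9. Six atoms. The product is `CC(C)O[C:4](=[O:2])[CH2:5][CH2:9][CH:3]=[CH2:7]`. C5-C9 forms. O2-C7 breaks. C4-O2 rises to a double bond, C7-C3 rises to a double bond. C5-C4 drops to a single bond, C3-C9 drops to a single bond. At the saddle point the reacting atoms form a ring of six atoms, a chair.

How high is the barrier? And which number do I mean by that word? I fix a convention before anything else: barriers are counted from the reactant at its lowest located minimum; unless something else is named they are given in electronic energy, in the gas phase, at ωB97M-V/def2-TZVP//B3LYP-D3(BJ)/def2-SVP. Under that convention the step has a 23.9 kcal/mol barrier in electronic energy above the reactant at its lowest located minimum at ωB97M-V/def2-TZVP//B3LYP-D3(BJ)/def2-SVP in the gas phase.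

Now I go through the kinds of energy in turn. Zero-point energy is the vibrational energy that a molecule keeps even in its lowest vibrational state. Adding it, I get a 22.9 kcal/mol barrier in electronic energy with zero-point energy above the reactant at its lowest located minimum at ωB97M-V/def2-TZVP//B3LYP-D3(BJ)/def2-SVP in the gas phase. Going on, the calculation finds a 22.4 kcal/mol barrier in enthalpy above the reactant at its lowest located minimum at ωB97M-V/def2-TZVP//B3LYP-D3(BJ)/def2-SVP in the gas phase. Then comes a 24.2 kcal/mol barrier in free energy (harmonic, 1 atm) above the reactant at its lowest located minimum at ωB97M-V/def2-TZVP//B3LYP-D3(BJ)/def2-SVP in the gas phase. What does the treatment of the low modes do? The same saddle point now shows a 23.8 kcal/mol barrier in free energy (low modes after Grimme, 1 atm) above the reactant at its lowest located minimum at ωB97M-V/def2-TZVP//B3LYP-D3(BJ)/def2-SVP in the gas phase. And the standard state? I note a 23.8 kcal/mol barrier in free energy (low modes after Grimme, 1 M) above the reactant at its lowest located minimum at ωB97M-V/def2-TZVP//B3LYP-D3(BJ)/def2-SVP in the gas phase.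

Next I keep the geometries and change the level. Computed side by side, the barrier in electronic energy above the reactant at its lowest located minimum in the gas phase, always with the saddle point and the minima on both sides as optimised at B3LYP-D3(BJ)/def2-SVP, comes to 18.9 kcal/mol at B3LYP-D3(BJ)/def2-SVP, 17.0 kcal/mol at B3LYP-D3(BJ)/6-31G(d), 20.6 kcal/mol at PBE0-D3(BJ)/def2-TZVP, 24.3 kcal/mol at ωB97X-D/def2-TZVP and 23.9 kcal/mol at ωB97M-V/def2-TZVP. I take the shifts against the geometry's own level one by one. Going from B3LYP-D3(BJ)/def2-SVP to B3LYP-D3(BJ)/6-31G(d)//B3LYP-D3(BJ)/def2-SVP, in electronic energy in the gas phase, lowers the barrier, counted from the reactant at its lowest located minimum, by 2.0 kcal/mol. Going from B3LYP-D3(BJ)/def2-SVP to PBE0-D3(BJ)/def2-TZVP//B3LYP-D3(BJ)/def2-SVP, in electronic energy in the gas phase, raises the barrier, counted from the reactant at its lowest located minimum, by 1.7 kcal/mol. Going from B3LYP-D3(BJ)/def2-SVP to ωB97X-D/def2-TZVP//B3LYP-D3(BJ)/def2-SVP, in electronic energy in the gas phase, raises the barrier, counted from the reactant at its lowest located minimum, by 5.3 kcal/mol.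

The medium is what remains. For acetonitrile, going from the gas phase to a conductor-like polarizable continuum model of acetonitrile at B3LYP-D3(BJ)/def2-SVP, in electronic energy, moves the barrier, counted from the reactant at its lowest located minimum, by 0.1 kcal/mol, which counts as about the same. With the other model, going from the gas phase to the SMD (solvation model based on density) continuum model of acetonitrile at B3LYP-D3(BJ)/def2-SVP, in electronic energy, moves the barrier, counted from the reactant at its lowest located minimum, by 0.1 kcal/mol, which counts as about the same. For toluene, going from the gas phase to a conductor-like polarizable continuum model of toluene at B3LYP-D3(BJ)/def2-SVP, in electronic energy, moves the barrier, counted from the reactant at its lowest located minimum, by 0.1 kcal/mol, which counts as about the same. And finally, going from the gas phase to the SMD (solvation model based on density) continuum model of toluene at B3LYP-D3(BJ)/def2-SVP, in electronic energy, moves the barrier, counted from the reactant at its lowest located minimum, by 0.3 kcal/mol, which counts as about the same.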